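Can you walk me through this step from the drawing alone?

Gladly. How close do the two reacting carbons come at the saddle point, and what is the barrier? Begin with the structures: `S1(=O)(c2c(N[CH:1]N1Cc1ccc(cc1)C(F)(F)F)cc(Cl)cc2Cl)=O.N#C[CH:4]=[CH2:9]>>O=S1(=O)N(Cc2ccc(C(F)(F)F)cc2)[C@@H:1]([CH2:9][CH:4]C#N)Nc2cc(Cl)cc(c21)Cl`

The drawing shows an attack of a carbon radical on an alkene bearing an acceptor group.

Look at the substrate. C1 carries one hydrogen and sits in a six-membered ring between two nitrogens. One nitrogen bears a hydrogen and is joined to a benzene ring with two chlorine atoms. The other bears a benzyl group with a trifluoromethyl group on its ring, and it is bonded to the sulfur of the sulfonyl group. In the acrylonitrile, C9 is the methylene end of the double bond, and C4 bears the cyano group.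

Now compare the two sides of the drawing. C1-C9 forms, and C9-C4 falls to a single bond. On the right, C4 carries the radical. That leaves three questions. How long is the forming bond at the transition state? How far has the double bond stretched there? What does the step cost, and what does it give back?

Take the double bond of the acrylonitrile, which shows C9-C4 at 1.33 Å at the path's start. The two bonds in question come to a C1-C9 distance of 2.24 Å at the transition state and a C9-C4 distance of 1.37 Å at the saddle point. The same two bonds show C1-C9 of length 1.56 Å at the path's end and a C9-C4 distance of 1.49 Å at the path's product end.

Next we turn to the energies. Note that counting starts at the complex of both partners, with gas-phase electronic energy. Both energies and geometries were taken from OrbMol v2, which is a neural network potential. The step comes with a barrier of 10.5 kcal/mol. And what is its balance? The calculation puts it at a reaction energy that comes to -14.0 kcal/mol from start to end of the path. Only one starting arrangement and conformer of the partners was followed. The potential aims to copy ωB97M-V with def2-TZVPD.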